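What changes, atom by atom, when these two molecules join?

Start from the drawing and the groups on its reacting atoms: `CC(=O)[N-:6]/[N+:8](C)=[N:7]/C.FC[C:2]#[CH:9]>>CC(=O)[N:6]1[N:8](C)[N:7](C)[C:2](CF)=[CH:9]1`. The step drawn here, read from left to right, is a 1,3-dipolar cycloaddition of an azimine to an alkyne.

On the left stands the azimine, a chain of three nitrogens: N6, N8 and N7. N6, at one end, has the formal negative charge and carries an acetyl group. N8, in the middle, has the formal positive charge and carries a methyl group. N7, at the other end, carries a methyl group of its own and is joined to N8 by a double bond. Beside the azimine stands the alkyne, with its triple bond between C2 and C9. C2 bears a fluoromethyl group, and C9 bears a hydrogen atom.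

On the right stands a single molecule with a ring of five atoms, three nitrogens and two carbons, and it has no formal charges. The new bond N7-C2 joins the methyl-bearing end nitrogen to the carbon with the fluoromethyl group. The new bond N6-C9 joins the acetyl-bearing nitrogen to the carbon with the hydrogen. N7-N8 drops to a single bond, and C2-C9 drops to a double bond. The drawing shows no bond gone entirely.

Each reaction energy is taken between the separate, relaxed molecules of the two sides; all energies are electronic energies in the gas phase; the two levels differ in how the energy is computed, not in the structures: the geometries are those of B3LYP-D3(BJ)/def2-SVP. At B3LYP/def2-SVP this step's reaction energy is -61.4 kcal/mol; at B3LYP-D3(BJ)/def2-SVP it is -68.8 kcal/mol; the shift is -7.4 kcal/mol. Within the class, over 413 counted steps, the shift has its median at -8.1 kcal/mol; -9.8 kcal/mol to -6.8 kcal/mol holds eight of ten; this step, one of those counted, lies inside that span. On a further step of the class, the estimate of the reaction energy at B3LYP-D3(BJ)/def2-SVP is the value at B3LYP/def2-SVP less 8.1 kcal/mol; 1.7 kcal/mol is the margin, as far as that span reaches from the median; that margin is on the change of level alone. Applied to this step, the rule turns -61.4 kcal/mol into -69.5 kcal/mol (less 8.1 kcal/mol); the value computed at B3LYP-D3(BJ)/def2-SVP is -68.8 kcal/mol, 0.7 kcal/mol away, inside the margin.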